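`CC(C)[C:3]#[N+:4][O-:9].Br[C:5]#[CH:1]>>CC(C)[c:3]1[n:4][o:9][cH:1][c:5]1Br`

`CC(C)[C:3]#[N+:4][O-:9].FC(F)(F)[C:5]#[CH:1]>>CC(C)[c:3]1[n:4][o:9][cH:1][c:5]1C(F)(F)F`

The two reactions drawn here belong to one class: read from left to right, each is a 1,3-dipolar cycloaddition of a nitrile oxide to an alkyne.

The bromo member and the trifluoromethyl member start from one and the same nitrile oxide, in which an isopropyl group stands on C3, C3 is triply bonded to N4, and N4, with a formal positive charge, is joined to O9, with a formal negative charge. In the alkyne of each member, C5 and C1 are joined by a triple bond, and C1 is the terminal carbon, bearing a hydrogen. For both members, two bonds form: C3-C5 and O9-C1. As drawn, neither reaction breaks a bond outright; C3-N4 and C5-C1 stop being triple bonds and become bonds of the new ring. The one group that is changed stands on C5: a bromine atom in the bromo member, a trifluoromethyl group in the trifluoromethyl member. C5 is a reacting atom: the changed group sits directly on an atom that takes on a new bond. Each product is a five-membered ring of O9, N4, C3, C5 and C1, with its formal charges gone. It carries the isopropyl group on C3, a hydrogen on C1, and the bromine atom or the trifluoromethyl group on C5.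

Each structure is the one optimised in the gas phase, with the solvent model added by a single-point calculation; a barrier means, for both members, the height above the separated molecules; which barrier is the lower is said only for gaps over 1.0 kcal/mol; every barrier below is an electronic energy at B3LYP-D3(BJ)/def2-SVP.

The barriers in the gas phase are 9.6 kcal/mol for the bromo member and 4.7 kcal/mol for the trifluoromethyl member: the trifluoromethyl member has the lower barrier, by 4.9 kcal/mol.

For the bromo member the barrier in a conductor-like polarizable continuum model of acetonitrile is 12.1 kcal/mol, for the trifluoromethyl member it is 7.9 kcal/mol; between the two lies a gap of 4.2 kcal/mol, the trifluoromethyl member being the lower.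

With the change of medium the bromo member's barrier moves by +2.5 kcal/mol and the trifluoromethyl member's by +3.2 kcal/mol; the gap, the trifluoromethyl member's barrier less the bromo member's, goes from -4.9 kcal/mol to -4.2 kcal/mol: a move of 0.7 kcal/mol.

With 342 pairs of 234 reactions of this class counted, a gap moves by 0.3 kcal/mol in the median where a barrier moves by 2.0 kcal/mol (sizes alone), and by 0.9 kcal/mol or less in eight pairs of ten; where the gap is called in the gas phase, in 180 pairs, the order holds in the conductor-like model of acetonitrile in 152, turns in none and is too close to call in 28; this pair is one of those counted.

If a further pair of this class is in question, take the gap in the gas phase as the estimate of the gap in the conductor-like model of acetonitrile, usually to within 0.9 kcal/mol; the barriers themselves move at least twice as far: 2.0 kcal/mol in the median against 0.3 kcal/mol; these numbers leave aside how near the continuum model comes to the truth.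

This pair's own move of the gap, 0.7 kcal/mol, lies within the 0.9 kcal/mol that covers eight cases of ten; the trifluoromethyl member has the lower barrier in the gas phase and in the conductor-like model of acetonitrile alike: the order holds.

How often such an estimate holds was counted on some computed cases of the class; for further cases it may hold less often.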